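`[H]/N=C(\C[CH:1]=[CH2:3])[CH:6]=[C:9]=O`

The bonds to be made and those to be cut back from double to single all run between C1, C3, C6 and C9: `[H]/N=C(\C[CH:1]=[CH2:3])[CH:6]=[C:9]=O>>[H]/N=C1\C[CH:1]2[C:9](=O)[CH:6]1[CH2:3]2`. The bonds that change in this step: two carbon-carbon bonds form and two carbon-carbon double bonds become single bonds; the members of its class, steps that start from one molecule, drawn from a public data set and recomputed here, share this pattern. In the steps of one class the same bonds change and the same ones share an atom; the members have at most 9 non-hydrogen atoms.

The starting material is one open chain with two unsaturated ends, built on an imine carbon that bears a hydrogen on its nitrogen. One arm of that carbon is a ketene: C6 carries one hydrogen and is double-bonded to C9, and C9 is double-bonded to oxygen. The other arm is a methylene group running to a terminal alkene: C1 carries one hydrogen and is double-bonded to C3, the end carbon with two hydrogens. C6-C3 forms, joining the hydrogen-bearing ketene carbon to the end carbon of the alkene. C1-C9 forms, joining the inner alkene carbon to the carbonyl carbon of the ketene. C6-C9 drops to a single bond, and C1-C3 drops to a single bond. The product is a bicyclic ketone with six ring carbons. C1 and C6 are its bridgeheads, each with one hydrogen, and three links span them: C9 as a ketone carbon, C3 as a methylene carbon, and the two-carbon stretch of the imine carbon and its methylene group.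

Electronic energies in the gas phase, barriers from the minimum at the reactant end of the path; both levels on geometries from B3LYP-D3(BJ)/def2-SVP. This step's barrier is 31.4 kcal/mol at B3LYP/def2-SVP and 30.5 kcal/mol at B3LYP-D3(BJ)/def2-SVP: it moves by -0.9 kcal/mol. For that change the class's median is -0.3 kcal/mol over 53 steps computed alike; eight of ten lie between -1.6 kcal/mol and +0.1 kcal/mol; this step lies inside that span. In the median the class hardly moves, by -0.3 kcal/mol: what matters is the allowance; for a next step computed alike expect the barrier at B3LYP-D3(BJ)/def2-SVP within 1.3 kcal/mol of its barrier at B3LYP/def2-SVP plus the class's median: it held in eight of ten or more of these steps. With nothing added this step's barriers at B3LYP/def2-SVP and at B3LYP-D3(BJ)/def2-SVP lie 0.9 kcal/mol apart; the sum with the median, 31.1 kcal/mol, is 0.6 kcal/mol off, within the allowance. The 53 steps counted include this step.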